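A methyl group stands on each nitrogen of the carbodiimide `CN=[C:2]=[N:8]C`, and C2 between them bears no hydrogen. In the carboxylic acid `FC(F)(F)c1cccc([C:9](=[O:4])[OH:1])c1`, C9 stands on a benzene ring that has a trifluoromethyl group meta to it; O4 is the doubly bonded oxygen of the carboxyl group, and O1 is the hydroxyl oxygen, bearing H1. The reaction as drawn is `CN=[C:2]=[N:8]C.FC(F)(F)c1cccc([C:9](=[O:4])[OH:1])c1>>C/N=[C:2](/[NH:8]C)[O:4][C:9](c1cccc(C(F)(F)F)c1)=[O:1]`. As drawn, from left to right, this step is an addition of a carboxylic acid to a carbodiimide over a ring of six, giving the O-acylisourea. The right-hand side is a single molecule, `C/N=[C:2](/[NH:8]C)[O:4][C:9](c1cccc(C(F)(F)F)c1)=[O:1]`, which holds every atom of the carbodiimide and of the acid. Two bonds are new in it: C2-O4 forms, joining an oxygen of the acid to the central carbon of the carbodiimide, and N8-H1 forms, placing the acid's hydrogen on nitrogen. One bond is gone: O1-H1 breaks, and O1 no longer bears a hydrogen. In the drawing, N8-C2 drops to a single bond, O4-C9 drops to a single bond and C9-O1 rises to a double bond. O4, doubly bonded on the left, bridges C2 and C9 on the right; O1, the hydroxyl oxygen on the left, is the carbonyl oxygen of the product. N8 on the right bears H1 beside its methyl group, and the acyl part, with its benzene ring and trifluoromethyl group, is attached to C2 through O4. In this class two molecules become one; each reaction energy is the difference between the separate, relaxed molecules of the two sides: what the product side has, less what the reactant side has; everything here is at B3LYP-D3(BJ)/def2-SVP in the gas phase, the geometries and harmonic frequencies too. This step has an electronic reaction energy of -20.9 kcal/mol; with zero-point energy it stands at -18.3 kcal/mol: a correction of +2.6 kcal/mol. Zero-point energy is what vibrations hold even at absolute zero; one molecule made from two has more vibrations than the two had together. Class aside, over 22,029 computed steps in which two molecules become one, none larger than 28 non-hydrogen atoms, the corrections have their median at +4.5 kcal/mol; +3.4 kcal/mol to +5.6 kcal/mol holds four in five; a step of an unknown class can go by this: add 4.5 kcal/mol to its electronic reaction energy, give or take 1.1 kcal/mol. That margin comes from the classes counted, most of them cycloadditions, and holds less often outside them. Counting this class alone, 49 steps give a median correction of +2.6 kcal/mol, four in five between +2.4 kcal/mol and +2.9 kcal/mol; the step told here stands inside that range. On a further step of the class the estimate of the reaction energy with zero-point energy is its electronic reaction energy plus 2.6 kcal/mol, give or take 0.3 kcal/mol, as far as that range reaches from the median; such a margin covers the correction alone and says nothing of how accurate either reaction energy is. This step by the coarser rule: -16.4 kcal/mol, against -18.3 kcal/mol from the calculation, a gap of 1.9 kcal/mol, outside that rule's margin of 1.1 kcal/mol. With the class's median, -20.9 kcal/mol plus 2.6 kcal/mol, the estimate for this step, -18.3 kcal/mol, meets the computed value to the tenth; on this step the class's rule is the closer of the two.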